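`O=[c:9]1[o:5][c:7](-c2cccc(-c3ccccc3F)c2)[n:1][s:2]1`

Read the ring as drawn before anything else. It has five atoms. C7 carries the biaryl group: a phenyl ring that bears, in the meta position, a second phenyl ring. The fluorine stands on that outer ring, on the carbon next to the link between the two rings. C9 carries the exocyclic carbonyl oxygen, and its two ring neighbours are O5 and S2. O5 bridges C7 and C9, while S2 bridges C9 and N1.

Written out with its atom labels, the step is `O=[c:9]1[o:5][c:7](-c2cccc(-c3ccccc3F)c2)[n:1][s:2]1>>O=[C:9]=[O:5].Fc1ccccc1-c1cccc([C:7]#[N+:1][S-:2])c1`. As drawn, from left to right, this step is a loss of carbon dioxide from a 1,3,4-oxathiazol-2-one to a nitrile sulfide.

On the right of the arrow, C9 has gone off with O5 and the carbonyl oxygen, while C7, N1 and S2 stand in a chain. Two bonds break: C7-O5 and S2-C9. The right-hand side draws C7-N1 as a triple bond.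

From these structures alone, one would expect the two breaking bonds to differ. The forecaster reasoned that the sulfur-carbon bond was the weaker of the pair. It reasoned that soft sulfur could carry the negative charge that develops as it separates. The forecaster pictured C7-O5 as part of an ester-like linkage with oxygen lone pairs conjugated into C7. The forecaster concluded that S2-C9 would stretch first and that C7-O5 would follow. It expected a single stage with no intermediate along the way. The forecaster inferred a barrier height from the heating that thermal fragmentations of this ring type would need. The forecaster thought the high energy of the nitrile sulfide would push the transition state past the midpoint, but it concluded that carbon dioxide formation would pull it back to a central place.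

Now for the path itself. For the numbers that come next, barriers are counted from the minimum at the reactant end of the path; unless something else is named they are given in electronic energy, in the gas phase, at B3LYP-D3(BJ)/def2-SVP. Charges are IAO charges and bond orders are Wiberg bond orders in the IAO basis.

Take C7-O5 and S2-C9: 26% into the stretch of the path in which the bonds change, the electronic energy at B3LYP-D3(BJ)/def2-SVP in the gas phase stands at 26.3 kcal/mol above the minimum at the reactant end of the path; C7-O5 is 1.79 Å long (bond order 0.60), S2-C9 is 2.01 Å long (0.77).

Where does the transition state lie? The transition state lies at 48% of the stretch of the path in which the bonds change. The blind forecast that the transition state would be central does not hold: judged by how far the bond changes have come, the transition state is late.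

How high is the climb to that saddle point? The calculation gives a barrier of 33.6 kcal/mol in electronic energy above the minimum at the reactant end of the path at B3LYP-D3(BJ)/def2-SVP in the gas phase. Beside it stands a barrier of 41.1 kcal/mol in electronic energy above the minimum at the reactant end of the path at ωB97M-V/def2-TZVP//B3LYP-D3(BJ)/def2-SVP in the gas phase. For the height, the blind forecast of 33.0 kcal/mol for the barrier in electronic energy above the minimum at the reactant end of the path at B3LYP-D3(BJ)/def2-SVP in the gas phase lies 0.6 kcal/mol under the calculated value and counts as a hit.

Do C7-O5 and S2-C9 change together, or one after the other? The blind forecast that S2-C9 would change before C7-O5 along the path does not hold: along the path C7-O5 changes before S2-C9. C7-O5 reaches half of its change at 32% of the stretch of the path in which the bonds change, and S2-C9 reaches half of its change at 49% of that stretch. As to the shape of the path, the blind forecast that the path would run in one stage holds: the path runs in one stage.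

Look again at the atoms O5 and S2: 49% into the stretch of the path in which the bonds change, the electronic energy at B3LYP-D3(BJ)/def2-SVP in the gas phase stands at 33.6 kcal/mol above the minimum at the reactant end of the path; C7-O5 is 2.07 Å long (bond order 0.25), S2-C9 is 2.20 Å long (0.52).

At 49% of that stretch the path is not yet at its end: the energy there lies 25.2 kcal/mol above the minimum at the product end of the path. Next comes a reaction energy in electronic energy between the minima at the two ends of the path at B3LYP-D3(BJ)/def2-SVP in the gas phase that comes to 8.4 kcal/mol.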